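`N#Cc1cccc([C:7]#[N+:9][O-:2])c1.C[C:4]#[C:6]CO`

Bonds to make: C7-C4 and O2-C6. Neither exists on the left of the drawing, and the drawing marks no bond as broken outright: `N#Cc1cccc([C:7]#[N+:9][O-:2])c1.C[C:4]#[C:6]CO>>C[c:4]1[c:7](-c2cccc(C#N)c2)[n:9][o:2][c:6]1CO`. The step drawn here, read from left to right, is a 1,3-dipolar cycloaddition of a nitrile oxide to an alkyne.

Spelling out the left side. One partner is `N#Cc1cccc([C:7]#[N+:9][O-:2])c1`: C7 carries the benzene ring, and that ring has a cyano group meta to C7. C7 is triply bonded to N9, N9 bears the formal positive charge, and O2, on N9, bears the formal negative charge. The other partner is `C[C:4]#[C:6]CO`: C4 carries a methyl group, C6 carries a hydroxymethyl group, and C4-C6 is the triple bond between them.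

On the right, `C[c:4]1[c:7](-c2cccc(C#N)c2)[n:9][o:2][c:6]1CO` has a five-membered ring. Its atoms run C4, C7, N9, O2, C6 and back to C4. The unit C7, N9, O2 supplies three ring atoms and C4-C6 supplies two. The methyl group stays on C4, the hydroxymethyl group stays on C6, and the benzene ring stays on C7. The cyano group is drawn the same on both sides. C7-N9 and C4-C6, both drawn triple on the left, are ring bonds on the right, and N9-O2 is a ring bond there too.

What remains is to follow the path from left to right, and two conventions are needed for that. Unless the sentence names something else, read every energy as electronic energy at B3LYP-D3(BJ)/def2-SVP in the gas phase and every barrier as measured from the complex of the two partners. Also, by bond order is meant the Wiberg bond order in the IAO basis.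

The pairs to watch are C7 with C4 and O2 with C6: once 2% of the stretch of the path in which the bonds change lies behind, the electronic energy at B3LYP-D3(BJ)/def2-SVP in the gas phase has come to 16.6 kcal/mol above the complex of the two partners; C7-C4 measures 2.50 Å (bond order 0.08), O2-C6 measures 2.58 Å (0.06).

Where does the transition state lie? The transition state lies at 23% of the stretch of the path in which the bonds change. In the calculation the climb to it comes out as a 21.5 kcal/mol barrier above the complex of the two partners, in electronic energy at B3LYP-D3(BJ)/def2-SVP in the gas phase. Beside it stands a 22.4 kcal/mol barrier above the complex of the two partners, in electronic energy at ωB97M-V/def2-TZVP//B3LYP-D3(BJ)/def2-SVP in the gas phase.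

Is that transition state early or late? At the transition state the two forming bonds stand, on average, at 20% of their change in bond order; under 40% counts as early and over 60% as late, so it is early; the per cent of the stretch measures something else, the place on the way.

Do C7-C4 and O2-C6 change together or one after the other? Along the path C7-C4 changes before O2-C6. C7-C4 is half changed at 43% of the stretch of the path in which the bonds change, and O2-C6 is half changed at 58% of that stretch. Along the path the bonds change in one stage.

Back to the same pairs, C7 with C4 and O2 with C6: once 97% of the stretch of the path in which the bonds change lies behind, the electronic energy at B3LYP-D3(BJ)/def2-SVP in the gas phase has come to 52.8 kcal/mol below the complex of the two partners; C7-C4 measures 1.48 Å (bond order 1.15), O2-C6 measures 1.48 Å (1.01). At 97% of that stretch the path is not yet at its end: the energy there lies 14.9 kcal/mol above the minimum at the product end of the path. The calculation finds a -67.7 kcal/mol reaction energy between the minima at the two ends of the path, in electronic energy at B3LYP-D3(BJ)/def2-SVP in the gas phase.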